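`O=c1o[cH:7][cH:2][cH:3][cH:5]1.C1CC1[CH:4]=[CH2:1]>>O=C1O[C@@H:7]2[CH:2]=[CH:3][C@H:5]1[C@@H:4](C1CC1)[CH2:1]2`

`O=c1o[cH:7][cH:2][cH:3][cH:5]1.O=C(C(F)(F)F)[CH:4]=[CH2:1]>>O=C1O[C@@H:7]2[CH:2]=[CH:3][C@H:5]1[C@@H:4](C(=O)C(F)(F)F)[CH2:1]2`

Each of the two reactions drawn here, read from left to right, is a Diels-Alder reaction of a 2-pyrone with an alkene.

The cyclopropyl member and the trifluoroacetyl member start from one and the same pyrone. The pyrone is a six-membered ring: a ring oxygen, a carbonyl carbon next to it, and four ring carbons that each carry a hydrogen. Reading round from the oxygen, those four are C7, C2, C3 and C5, and C5 closes back onto the carbonyl carbon. The other molecule in each case is an alkene, C4-C1, with a plain methylene end at C1 and one group on C4.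

In both reactions two bonds form: C5-C4 and C7-C1. Nothing is cut as drawn. C4-C1 drops to a single bond, C3-C2 rises to a double bond, and C5-C3 and C2-C7 each drop to a single bond.

The one thing changed is the group on C4. In the cyclopropyl member that group is the cyclopropyl ring; in the trifluoroacetyl member it is a ketone carbonyl whose carbon also carries a trifluoromethyl group. In both members the group sits directly on an atom that gains a bond.

Each product is a bridged bicyclic lactone with C7 and C5 as bridgeheads. One bridge is C2 and C3 with their double bond, one is the ester link of ring oxygen and carbonyl carbon, and one is C1 and C4, with the group still on C4.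

At 1.0 kcal/mol or less a gap counts as too close to call; each structure is the one optimised in the gas phase, with the solvent model added by a single-point calculation; a barrier means, for both members, the height above the separated molecules; all barriers here are electronic energies from one level, B3LYP-D3(BJ)/def2-SVP.

The barriers in the gas phase are 16.4 kcal/mol for the cyclopropyl member and 8.3 kcal/mol for the trifluoroacetyl member; the trifluoroacetyl member's is the lower by 8.1 kcal/mol.

The cyclopropyl member comes to a barrier of 16.5 kcal/mol in a conductor-like polarizable continuum model of acetonitrile, the trifluoroacetyl member to one of 8.6 kcal/mol; the trifluoroacetyl member's is the lower by 7.9 kcal/mol.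

Going from the gas phase to the conductor-like model of acetonitrile, the barrier of the cyclopropyl member moves by +0.1 kcal/mol, that of the trifluoroacetyl member by +0.3 kcal/mol; the gap between the two, counted as the trifluoroacetyl member's barrier less the cyclopropyl member's, changes from -8.1 kcal/mol to -7.9 kcal/mol, by 0.2 kcal/mol.

For the 183 pairs counted in this class, which 132 reactions make up, a single barrier moves by a median of 0.6 kcal/mol, the gap of a pair by a median of 0.6 kcal/mol, signs left aside; eight of ten gaps stay within 1.2 kcal/mol; where the gap is called in the gas phase, in 132 pairs, the order holds in the conductor-like model of acetonitrile in 114, turns in none and is too close to call in 18; the count takes in this pair too.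

Turning to a further pair of the class, the gap in the conductor-like model of acetonitrile is estimated as the gap in the gas phase, plus or minus 1.2 kcal/mol in eight cases of ten; a single barrier moves no further here than a gap: 0.6 kcal/mol in the median against 0.6 kcal/mol; these numbers leave aside how near the continuum model comes to the truth.

For this pair the gap's move is 0.2 kcal/mol: within the 1.2 kcal/mol that covers eight cases of ten; the trifluoroacetyl member has the lower barrier in the gas phase and in the conductor-like model of acetonitrile alike: the order holds.

How often such an estimate holds was counted on some computed cases of the class; for further cases it may hold less often.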